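The drawn structures fix what sits on each reacting atom. In the nitrile imine `[CH:2]#[N+:1][NH-:9]`, C2 carries a hydrogen and is triply bonded to N1, N1 bears the formal positive charge, and the terminal N9 carries a hydrogen and the formal negative charge. In the enol acetate `CC(=O)O[C:6]1=[CH:7]CCC1`, the double bond lies between C6 and C7 inside a five-membered carbocycle. C6 holds the acetoxy group through its oxygen, and C7 carries one hydrogen.

The two ends of the dipole can meet the two ends of the double bond in two ways, and each way closes a new five-membered ring fused to the carbocycle. On one path, `[CH:2]#[N+:1][NH-:9].CC(=O)O[C:6]1=[CH:7]CCC1>>CC(=O)O[C@:6]12CCC[C@H:7]1[NH:9][N:1]=[CH:2]2`, C2-C6 and N9-C7 form, and the acetoxy-bearing carbon is attached to carbon in `CC(=O)O[C@@]12C=NN[C@@H]1CCC2`. On the other path, `[CH:2]#[N+:1][NH-:9].CC(=O)O[C:6]1=[CH:7]CCC1>>CC(=O)O[C@:6]12CCC[C@H:7]1[CH:2]=[N:1][NH:9]2`, C2-C7 and N9-C6 form, and the acetoxy-bearing carbon is attached to nitrogen in `CC(=O)O[C@:6]12CCC[C@H:7]1[CH:2]=[N:1][NH:9]2`. The product of either path has a double bond between N1 and C2 and a single bond between C6 and C7.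

The forecaster reasoned that the filled orbital of the enol acetate would meet the empty orbital of the dipole in the leading interaction. It reasoned that the oxygen lone pair would push electron density toward C7, the alkene carbon remote from it. The largest coefficient of the filled orbital should then sit on C7, with a smaller one on C6. The forecaster judged that C2 would be the more electrophilic end of the dipole and would bear the larger coefficient of the empty orbital. Matching large with large should pair C2 with C7 and N9 with C6. The forecaster argued that C6 would be better approached by the supposedly slender nitrogen terminus than by the carbon terminus with its hydrogen, but that contrast is mistaken, since N9 carries a hydrogen too. The forecaster also reasoned that developing positive character on C6 would be stabilised by the oxygen. The forecaster expected that the path with the acetoxy-bearing carbon at nitrogen would have the lower barrier. It guessed a size for the gap as well.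

What follows is electronic energy at ωB97M-V/def2-TZVP on geometries from B3LYP-D3(BJ)/def2-SVP in the gas phase wherever nothing else is named, with each barrier counted from the separated molecules. On the direction of the choice, the blind forecast that the acetoxy-bearing carbon at nitrogen path would have the lower barrier holds: the barrier in electronic energy above the separated molecules at ωB97M-V/def2-TZVP//B3LYP-D3(BJ)/def2-SVP in the gas phase on the acetoxy-bearing carbon at carbon path, 8.2 kcal/mol, is higher than that on the acetoxy-bearing carbon at nitrogen path, 6.3 kcal/mol. The blind forecast of 3.0 kcal/mol for the gap by which the acetoxy-bearing carbon at nitrogen path would lie below the other, both barriers taken in electronic energy above the separated molecules at ωB97M-V/def2-TZVP//B3LYP-D3(BJ)/def2-SVP in the gas phase, came out 1.1 kcal/mol too large, which counts as a hit.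

What do the two saddle points look like? Each transition state has its reacting atoms in a ring of five atoms. Bond orders are Wiberg bond orders in the IAO basis, at B3LYP-D3(BJ)/def2-SVP. The saddle point with the acetoxy-bearing carbon at carbon shows lengths of 2.32 Å for C2-C6 and 2.34 Å for N9-C7 at the transition state of the acetoxy-bearing carbon at carbon path. In this structure, at the transition state of the acetoxy-bearing carbon at carbon path, C2-C6 and N9-C7 are about equally far along. Its rival shows lengths of 2.20 Å for C2-C7 and 2.57 Å for N9-C6 at the transition state of the acetoxy-bearing carbon at nitrogen path.

The two barriers can now stand side by side: the barrier in electronic energy above the separated molecules at ωB97M-V/def2-TZVP//B3LYP-D3(BJ)/def2-SVP in the gas phase of the acetoxy-bearing carbon at carbon path lies 1.9 kcal/mol above that of the acetoxy-bearing carbon at nitrogen path. The acetoxy-bearing carbon at nitrogen path is favoured over the acetoxy-bearing carbon at carbon path, of the paths computed.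

How far has each path come at its saddle point? The transition state is early in both paths. In terms of bond order, the mean share of their change in bond order that the two forming bonds have made at the transition state of the acetoxy-bearing carbon at nitrogen path, 22%, and that at the transition state of the acetoxy-bearing carbon at carbon path, 26%, are about the same. How evenly do the two forming bonds share the change? Here the synchronicity at the transition state of the acetoxy-bearing carbon at nitrogen path, 0.69, is smaller than that at the transition state of the acetoxy-bearing carbon at carbon path, 0.99.

And what of the products? For the two sides of each reaction, the reaction energy in electronic energy between the separate, relaxed molecules of the two sides at ωB97M-V/def2-TZVP//B3LYP-D3(BJ)/def2-SVP in the gas phase on the acetoxy-bearing carbon at carbon path, -71.1 kcal/mol, is higher than that on the acetoxy-bearing carbon at nitrogen path, -75.6 kcal/mol.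

How do the two barriers compare at the level used for the geometries? There, the barrier in electronic energy above the separated molecules at B3LYP-D3(BJ)/def2-SVP in the gas phase on the acetoxy-bearing carbon at nitrogen path, 2.5 kcal/mol, is lower than that on the acetoxy-bearing carbon at carbon path, 4.8 kcal/mol.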